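The bonds to be made and broken come straight off the labelled drawing: `CC[N+:3](=[CH2:8])[O-:1].N#CC[CH:2]=[CH2:7]>>CC[N:3]1[CH2:8][CH2:7][C@@H:2](CC#N)[O:1]1`. The step drawn here, read from left to right, is a 1,3-dipolar cycloaddition of a nitrone to an alkene.

C8-C7 and O1-C2 are the two new bonds to make. No bond is drawn as breaking outright. C8-N3 drops to a single bond and C7-C2 drops to a single bond, and each of those atom pairs stays joined in the product. N3-O1 is drawn as a single line on both sides of the arrow.

The nitrone `[CH2:8]=[N+:3]([O-:1])CC` is a small molecule. C8 is a bare methylene end, double-bonded to N3. N3 also carries an ethyl group and O1, and the drawing puts a formal plus charge on N3 and a formal minus charge on O1. The alkene `[CH2:7]=[CH:2]CC#N` is a chain of four carbons ending in a cyano group. C7 is its terminal methylene, with two hydrogens and no substituent. C2 is the inner alkene carbon, with one hydrogen and a cyanomethyl side chain, and none of the side chain's atoms carries a label.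

The pairing is thus methylene end to methylene end, and oxygen to the carbon with the side chain. The transition state is the endo one, and its reacting atoms form a ring of five atoms.

The product holds a saturated five-membered ring, running N3, C8, C7, C2, O1 and back to N3, with the formal charges gone. N3 keeps its ethyl group, and C2 now bears O1, its hydrogen and the side chain, as a stereocentre drawn in one configuration.

The geometries come from B3LYP-D3(BJ)/def2-SVP; the barriers, electronic energies in the gas phase, count from the separated molecules. The barrier of this step: 13.3 kcal/mol at B3LYP/def2-SVP; 5.7 kcal/mol at B3LYP-D3(BJ)/def2-SVP; the move, -7.6 kcal/mol. The 299 steps of its class computed alike show -8.6 kcal/mol in the median for that change, eight of ten between -10.1 kcal/mol and -7.3 kcal/mol: this step lies inside that span. The barrier at B3LYP/def2-SVP with the class's median added came within 1.5 kcal/mol of the barrier at B3LYP-D3(BJ)/def2-SVP in eight of ten or more of these steps: allow for as much on a next step of the class. For this step too the sum came within the allowance: 4.7 kcal/mol, 1.0 kcal/mol from its barrier at B3LYP-D3(BJ)/def2-SVP.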